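`C=C/[CH:7]=[N+:5](/C)[O-:2].FC[C:3]#[CH:6]>>C=C[C@@H:7]1[N:5](C)[O:2][CH:6]=[C:3]1CF`

`C=C/[CH:7]=[N+:5](/C)[O-:2].c1coc(C[C:3]#[CH:6])n1>>C=C[C@@H:7]1[N:5](C)[O:2][CH:6]=[C:3]1Cc1ncco1`

The two reactions shown share their class: either one, taken from left to right as drawn, is a 1,3-dipolar cycloaddition of a nitrone to an alkyne.

The fluoro member and the oxazol-2-yl member start from one and the same nitrone: C7 carries a vinyl group and a hydrogen, N5 carries a methyl group and a formal positive charge, and O2 carries a formal negative charge. Beside it on the left-hand side of each member stands a terminal alkyne, with C6 as its hydrogen-bearing end and C3 as its inner carbon, which bears a methylene carbon. On the right-hand side of each member stands a single molecule without formal charges, built around a five-membered ring of O2, N5, C7, C3 and C6. Two bonds are new on that side: C7-C3 and O2-C6. The double bond C7-N5 drops to a single bond, and the triple bond C3-C6 is a double bond on the right-hand side. Between the two members one group is changed, and it sits on the methylene carbon: a fluorine atom in the fluoro member, and in the oxazol-2-yl member an oxazol-2-yl group, joined through the ring carbon between its oxygen and nitrogen. On either side of the reaction that group stands one carbon away from C3, an atom whose bonds change, and outside the new ring.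

Gas phase and electronic energy are common to the four reaction energies; a difference of 1.0 kcal/mol or less is too close to call; above that, the lower reaction energy is the more negative or less positive one; the four numbers rest on the structures optimised at B3LYP-D3(BJ)/def2-SVP; right-hand side less left-hand side, taken between the separate, relaxed molecules of the two sides: that is either member's reaction energy.

The fluoro member's reaction energy at B3LYP-D3(BJ)/def2-SVP amounts to -46.1 kcal/mol, the oxazol-2-yl member's to -45.2 kcal/mol, 0.9 kcal/mol from each other: no lower member is named.

At ωB97M-V/def2-TZVP the reaction energy of the fluoro member is -48.3 kcal/mol and that of the oxazol-2-yl member -46.5 kcal/mol, so that the fluoro member lies 1.8 kcal/mol lower.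

The difference, the oxazol-2-yl member's reaction energy less the fluoro member's, is what a formal exchange would cost or give: the oxazol-2-yl member's reaction forwards together with the fluoro member's backwards.

The shifts from B3LYP-D3(BJ)/def2-SVP to ωB97M-V/def2-TZVP are -2.2 kcal/mol (the fluoro member) and -1.3 kcal/mol (the oxazol-2-yl member); the difference between the two changes by 0.9 kcal/mol, from +0.9 kcal/mol to +1.8 kcal/mol.

Within the class (293 counted pairs from 297 reactions), one reaction energy shifts by 0.9 kcal/mol and a pair's difference by 0.7 kcal/mol (median sizes); in eight pairs out of ten the difference changes by 1.9 kcal/mol at most; ranking is possible at B3LYP-D3(BJ)/def2-SVP for 188 pairs: at ωB97M-V/def2-TZVP the ranking comes out the same in 174, opposite in none, too close to call in 14; this pair was itself counted.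

If a further pair from the class is to be judged, estimate the difference at ωB97M-V/def2-TZVP by the one at B3LYP-D3(BJ)/def2-SVP; eight times out of ten the two lie within 1.9 kcal/mol; the lower member stays the lower in 174 of 188 pairs that can be ranked; one reaction energy alone shifts by 0.9 kcal/mol in the median, more than the 0.7 kcal/mol of a difference but short of double; agreement between the two settings is counted; the accuracy of either level is a separate matter.

This pair's own difference changes by 0.9 kcal/mol between the two settings, within the rule's 1.9 kcal/mol; the call is too close at B3LYP-D3(BJ)/def2-SVP; at ωB97M-V/def2-TZVP the lower reaction energy belongs to the fluoro member.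

How often such an estimate holds was counted on some computed cases of the class; for further cases it may hold less often.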